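Read the two reactants as drawn. The nitrile `CC[C:4]#[N:7]` carries an ethyl group on C4, which is triply bonded to N7. The geminal diol `C[C:5]([CH3:8])(O)[OH:3]` has a central carbon, C5, that bears two methyl groups and two hydroxyl groups. One of those methyl carbons is C8, and one hydroxyl group is O3 with its hydrogen H3. The products are acetic acid, `C[C:5](=[O:3])O`, and the imine `[H]/[N:7]=[C:4](\[CH3:8])CC`. Between the two drawings, C8-C4 forms and H3-N7 forms, while C5-C8 breaks and O3-H3 breaks. C5-O3 rises to a double bond, and C4-N7 drops to a double bond. The reacting atoms O3, H3, N7, C4, C8 and C5 make up a ring of six atoms at the transition state.

What would one expect without a computer? The forecaster reasoned that handing a plain methyl group from one carbon to another should be very costly, since C8 would have poor overlap with both of its carbon partners. It thought the nitrile carbon a weak electrophile, and it expected an extra price for bending the nitrile. The forecaster judged that a push from O3 and the remaining hydroxyl group would ease the barrier somewhat. The proton was expected to be the easy part. The forecaster pictured a transition state ruled by the methyl transfer, with C5-C8 stretched and H3 largely delivered to N7, so that H3-N7 would be further along than C5-C8.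

The RGD1 data set gives the saddle point and the energies: electronic energies at B3LYP-D3/TZVP in the gas phase, each side as the set optimised it, each molecule on its own. Ours, on the set's geometries, are the bond orders (Wiberg, IAO basis) and the IAO charges, at B3LYP-D3(BJ)/def2-SVP. The set assigned the saddle point to this reaction with a trained classifier, and it reports no path followed from it at a DFT level.

How long are the four changing bonds at the saddle point? The optimised structure has lengths of 2.20 Å for C8-C4 and 1.35 Å for H3-N7 and 2.26 Å for C5-C8 and 1.13 Å for O3-H3 at the transition state. For the proton's new bond, the forecast of 1.10 Å for H3-N7 came out 0.25 Å too short. The forecast of 2.15 Å for C5-C8 came out 0.11 Å too short, which counts as a hit.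

How far has each bond come? On the methyl side, C5-C8 has made 61% of its change in bond order, and C8-C4 has made 36% of its change in bond order. C5-C8 is further along than C8-C4 at the transition state. On the proton side, H3-N7 has made 41% of its change in bond order at the transition state, and O3-H3 has made 42% of its change in bond order. C5-C8 is further along than O3-H3 at the transition state. As to the proton's arrival set against the methyl's departure, the blind forecast that H3-N7 would be further along than C5-C8 at the transition state has the numbers leaning against it: they put C5-C8 ahead, though not by enough on every measure for a firm call. Over the whole ring, the four forming and breaking bonds have made 45% of their change in bond order on average at the transition state, and the saddle point is central.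

How high is the climb? The calculation finds a barrier above the separate reactants that comes to 65.0 kcal/mol. On that height, the blind forecast of 75.0 kcal/mol for the barrier came out 10.0 kcal/mol too high. Setting the two sides against each other yields a -6.2 kcal/mol reaction energy. The way back from acid and imine has a reverse barrier of 71.1 kcal/mol above the separate products.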